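`FC(F)(F)c1ccc(/[CH:8]=[CH:2]/[CH2:5][SiH3:4])cc1>>FC(F)(F)c1ccc([C@@H:8]([CH:2]=[CH2:5])[SiH3:4])cc1`

`O=C(C(F)(F)F)/[CH:8]=[CH:2]/[CH2:5][SiH3:4]>>O=C(C(F)(F)F)[C@@H:8]([CH:2]=[CH2:5])[SiH3:4]`

Read from left to right, both reactions drawn here are of one class: each is a 1,3-silyl shift of an allylsilane.

What stays the same in both members is the reacting unit, a three-carbon chain of C8, C2 and C5. C5 is a methylene carbon that bears the silyl group through Si4 and is joined to C2 by a single bond; C2 and C8 are joined by a double bond, and each of them carries one hydrogen. In both reactions a new bond Si4-C8 forms and Si4-C5 breaks. C2-C8 drops to a single bond. C5-C2 rises to a double bond. The silyl group therefore stands on the opposite end of the chain in the products as drawn. The one group that is changed is the substituent on C8. The 4-(trifluoromethyl)phenyl member has there a benzene ring with a trifluoromethyl group para to C8; the trifluoroacetyl member has a ketone carbonyl carbon that bears a trifluoromethyl group. This group therefore sits directly on an atom that gains a bond, the carbon that receives silicon. Each product is again an allylsilane: C8 now holds hydrogen, Si4, the changed group and a vinyl group made of C2 and C5, with C5 as a terminal methylene carbon, and it is a stereocentre as drawn.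

Each structure is optimised at B3LYP-D3(BJ)/def2-SVP, and the harmonic frequencies are computed on it at the same level; all barriers here come from one level, B3LYP-D3(BJ)/def2-SVP, in the gas phase; which barrier is the lower is said only for gaps over 1.0 kcal/mol; the zero of both barriers is the reactant at its lowest located minimum; 298.15 K and 1 atm, ideal gas, are the conditions of the free energies.

In electronic energy the calculation gives 47.5 kcal/mol for the 4-(trifluoromethyl)phenyl member and 40.9 kcal/mol for the trifluoroacetyl member: the two lie 6.6 kcal/mol apart, and the trifluoroacetyl member has the lower barrier.

The 4-(trifluoromethyl)phenyl member comes to a barrier of 48.1 kcal/mol in free energy, the trifluoroacetyl member to one of 41.5 kcal/mol: the two lie 6.6 kcal/mol apart, and the trifluoroacetyl member has the lower barrier.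

With the change of the kind of energy the 4-(trifluoromethyl)phenyl member's barrier moves by +0.6 kcal/mol and the trifluoroacetyl member's by +0.6 kcal/mol: taken as the trifluoroacetyl member's barrier less the 4-(trifluoromethyl)phenyl member's, the gap is -6.6 kcal/mol before the change and after, the same to the tenth.

Among 257 counted pairs that 198 reactions of the class form, the sizes of the moves have these medians: 0.4 kcal/mol for a barrier, 0.3 kcal/mol for a gap; for eight of ten gaps the move is 0.6 kcal/mol or less; 166 of the pairs have a gap that is called in electronic energy: in free energy the order is kept in 153 of these, turned round in none and too close to call in 13; this pair is among those counted.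

With a further pair of the class in view, the gap in electronic energy stands for the gap in free energy, give or take 0.6 kcal/mol in eight cases of ten; a barrier by itself moves by 0.4 kcal/mol in the median, more than a gap (0.3 kcal/mol) but less than twice as far; the 0.6 kcal/mol comes from the spread of the gaps' moves and says nothing of the error of the harmonic treatment.

This pair's gap moves by 0.0 kcal/mol, within the allowance of 0.6 kcal/mol; the order of the two holds, with the trifluoroacetyl member the lower in electronic energy as in free energy.

How often such an estimate holds was counted on some computed cases of the class; for further cases it may hold less often.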